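In `C[Si](C)(C)CC[CH2:1][C:2](=O)[CH:7]=[N+:4]=[N-:5]>>C[Si](C)(C)CC[CH2:1][CH:7]=[C:2]=O.[N:4]#[N:5]` the bonds to make and break are these: C1-C7 forms, C1-C2 breaks, C7-N4 breaks. The step drawn here, read from left to right, is a Wolff rearrangement.

Notes on what is drawn. The reactant is an open chain with no ring anywhere. At one end sits a trimethylsilyl group, a silicon carrying three methyl groups and the chain. From silicon run two unlabelled methylene carbons and then C1, also a methylene. C1 is bonded to C2, the carbonyl carbon, which carries its oxygen through a double bond. The other neighbour of C2 is C7, a carbon with one hydrogen, doubly bonded to N4. N4 has the formal plus charge and is doubly bonded to N5, the terminal nitrogen with the formal minus charge. So C7, N4 and N5 make up a diazo group, and the whole molecule is an alpha-diazo ketone. The reacting atoms are C1, C2, C7, N4 and N5, in a row along the chain; the silicon and its two neighbouring methylene carbons stay as drawn.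

Two molecules come out. One is a ketene: C1 is now bonded to C7, C2-C7 rises to a double bond, and C7 bears its hydrogen and the silyl-ended chain, while C2 bears only the oxygen and C7. The other is dinitrogen: N4-N5 rises to a triple bond, and both nitrogens are formally neutral.

Counted from the reactant at its lowest located minimum: electronic energies, gas phase, geometries from B3LYP-D3(BJ)/def2-SVP throughout. 43.6 kcal/mol at B3LYP-D3(BJ)/def2-SVP, 33.6 kcal/mol at ωB97M-V/def2-TZVP: this step's barrier moves by -10.0 kcal/mol between the two. Over 97 steps of the class, computed alike, that change has a median of -10.2 kcal/mol; its middle eight tenths run from -11.1 kcal/mol to -8.2 kcal/mol: this step lies inside that span. The barrier at B3LYP-D3(BJ)/def2-SVP with the class's median added came within 2.0 kcal/mol of the barrier at ωB97M-V/def2-TZVP in eight of ten or more of these steps: allow for as much on a next step of the class. Tried on this step: 33.4 kcal/mol expected, 33.6 kcal/mol found at ωB97M-V/def2-TZVP: off by 0.2 kcal/mol, inside the allowance.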